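`Cl[C:3]#[N+:9][O-:7].CN(C)[C:8]#[N:4]`

Chlorine sits on C3 and a dimethylamino group on C8 in the two reactants of `Cl[C:3]#[N+:9][O-:7].CN(C)[C:8]#[N:4]>>CN(C)[c:8]1[o:7][n:9][c:3](Cl)[n:4]1`. As drawn, from left to right, this step is a 1,3-dipolar cycloaddition of a nitrile oxide to a nitrile. In the nitrile oxide, C3 is triply bonded to N9, and N9 is bonded to O7; N9 bears a formal positive charge and O7 a formal negative one. The nitrile is dimethylcyanamide, in which the nitrogen of the dimethylamino group is bonded to C8, and C8 is triply bonded to the terminal atom N4. The product is an uncharged oxadiazole, a five-membered ring with the sequence O7, N9, C3, N4, C8. Two bonds are new on the product side: C3-N4 joins the carbon of the nitrile oxide to the nitrogen of the nitrile, and O7-C8 joins the oxygen of the nitrile oxide to the carbon of the nitrile. C3-N9 and N4-C8, drawn triple in the reactants, are ring bonds in the product, and no bonded pair of atoms comes apart. Electronic energies in the gas phase are used throughout; each reaction energy is taken between the separate, relaxed molecules of the two sides; one set of geometries, optimised at B3LYP-D3(BJ)/def2-SVP, serves both levels. For this step the calculation gives a reaction energy of -74.0 kcal/mol at B3LYP-D3(BJ)/def2-SVP and of -79.1 kcal/mol at ωB97M-V/def2-TZVP: a shift of -5.1 kcal/mol. Among the 66 steps counted for this class, the same change of level shifts the reaction energy by -4.7 kcal/mol in the median, by -5.3 kcal/mol to -3.6 kcal/mol in eight of ten; this step is among those counted and lies inside that span. For a further step in this class, its reaction energy at B3LYP-D3(BJ)/def2-SVP less 4.7 kcal/mol stands for the one at ωB97M-V/def2-TZVP, give or take 1.1 kcal/mol (how far the span above reaches from its median); what the margin covers is the shift's spread among the counted steps, not the error of either level. Worked on this step, -74.0 kcal/mol less 4.7 kcal/mol makes -78.7 kcal/mol, where ωB97M-V/def2-TZVP gives -79.1 kcal/mol; 0.4 kcal/mol apart, inside the margin.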